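`COC(=O)[C:1](C(C)=O)=[N+:6]=[N-:2].C1[CH:8]=[CH:4]1`

A methyl ester group and an acetyl group both sit on C1, the diazo carbon, in the reaction `COC(=O)[C:1](C(C)=O)=[N+:6]=[N-:2].C1[CH:8]=[CH:4]1>>COC(=O)[C@:1]1(C(C)=O)[N:6]=[N:2][C@@H:4]2C[C@H:8]12`. The step drawn here, read from left to right, is a 1,3-dipolar cycloaddition of a diazo compound to an alkene. The diazo compound, `COC(=O)[C:1](C(C)=O)=[N+:6]=[N-:2]`, has no hydrogen on C1: the three neighbours of C1 are the carbonyl carbon of the ester group, the carbonyl carbon of the acetyl group, and N6. C1 is double-bonded to N6, which carries a formal positive charge, and N6 is double-bonded to the terminal atom N2, which carries a formal negative charge. The alkene, `C1[CH:8]=[CH:4]1`, is cyclopropene, a ring of three carbon atoms. C8 and C4 are joined by the double bond, each bears one hydrogen, and an unlabelled methylene carbon links them. Two bonds form: C1-C8 joins the diazo carbon to one alkene carbon, and N2-C4 joins the terminal nitrogen to the other. C1-N6 drops to a single bond, and C8-C4 drops to a single bond. N6-N2 is drawn as a double bond on both sides of the arrow, and the product carries no formal charge on N6 or N2. The product, `COC(=O)[C@:1]1(C(C)=O)[N:6]=[N:2][C@@H:4]2C[C@@H:8]21`, contains a new ring of five atoms, made up of C1, N6, N2, C4 and C8, which shares C8-C4 with the three-membered ring. C1 now bears the ester group, the acetyl group, N6 and C8, and C1, C4 and C8 are stereocentres as drawn. Barriers from the separated molecules, in electronic energy, in the gas phase, on geometries optimised at B3LYP-D3(BJ)/def2-SVP. The barrier of this step: 21.5 kcal/mol at B3LYP/def2-SVP; 13.1 kcal/mol at B3LYP-D3(BJ)/def2-SVP; the move, -8.4 kcal/mol. For that change the class's median is -8.4 kcal/mol over 633 steps computed alike; eight of ten lie between -10.2 kcal/mol and -6.8 kcal/mol; this step lies inside that span. What to allow for on a next step of this class computed alike: 1.8 kcal/mol around the barrier at B3LYP/def2-SVP with the class's median added, as in eight of ten or more of these steps. Held against this step: the sum, 13.1 kcal/mol, lies 0.0 kcal/mol from the barrier at B3LYP-D3(BJ)/def2-SVP, 13.1 kcal/mol: inside the allowance.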